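`[CH:1]#[N+:5][CH2-:8].COC(=O)CC[C:6]#[CH:3]>>COC(=O)CC[C:6]1=[CH:3][CH2:8][N:5]=[CH:1]1`

`[CH:1]#[N+:5][CH2-:8].FC[C:6]#[CH:3]>>FC[C:6]1=[CH:3][CH2:8][N:5]=[CH:1]1`

The pair shown is made of two reactions of a single class: from left to right as drawn, a 1,3-dipolar cycloaddition of a nitrile ylide to an alkyne each time.

Same in the (methoxycarbonyl)methyl member and the fluoro member: the left-hand side holds one nitrile ylide, a chain of C1, N5 and C8 with a formal plus on N5 and a formal minus on C8, beside an alkyne with its triple bond between C6 and C3. C3 is the terminal carbon and carries hydrogen. The right-hand side is a single molecule with no formal charges, built on a five-membered ring of C1, C6, C3, C8 and N5. New on the right are two single bonds, C1-C6 and C8-C3. No bond breaks as drawn. C6-C3 is drawn double on the right, and the carbon-nitrogen triple bond of the ylide is drawn double there too. The changed group is the (methoxycarbonyl)methyl group in one member and the fluoro group in the other. On each side it stands on the methylene carbon attached to C6. That methylene is next to an atom whose bonds change, and the group is one atom further off. On the left the methylene hangs off the alkyne, on the right off the ring.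

Neither the level nor the medium changes: each number is a reaction energy at B3LYP-D3(BJ)/def2-SVP in the gas phase; a difference of 1.0 kcal/mol or less is too close to call; above that, the lower reaction energy is the more negative or less positive one; one definition serves both members: right-hand side less left-hand side, taken between the separate, relaxed molecules of the two sides; structures are not part of the comparison: reactants and products are those of B3LYP-D3(BJ)/def2-SVP, and so are the harmonic frequencies; a molecule's zero-point-corrected energy takes in, beside the electronic energy, the energy that its harmonic vibrations keep at absolute zero.

In electronic energy the reaction energy of the (methoxycarbonyl)methyl member is -92.6 kcal/mol and that of the fluoro member -94.5 kcal/mol; the difference comes to 1.9 kcal/mol, and the lower value belongs to the fluoro member.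

For the reaction energy in the zero-point-corrected energy the calculation returns -86.0 kcal/mol for the (methoxycarbonyl)methyl member and -88.2 kcal/mol for the fluoro member; the two differ by 2.2 kcal/mol, with the fluoro member the lower.

The difference, the fluoro member's reaction energy less the (methoxycarbonyl)methyl member's, is itself a reaction energy: that of a formal exchange, the fluoro member's reaction run forwards and the (methoxycarbonyl)methyl member's run backwards.

The (methoxycarbonyl)methyl member's reaction energy shifts by +6.6 kcal/mol between electronic energy and the zero-point-corrected energy; the fluoro member's shifts by +6.3 kcal/mol; with its sign, the difference is -1.9 kcal/mol before and -2.2 kcal/mol after the change, 0.3 kcal/mol apart.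

For this class the count runs over 175 pairs, which draw on 187 reactions: by size, reaction energies shift by 5.7 kcal/mol in the median and differences change by 0.1 kcal/mol; eight in ten differences change by no more than 0.7 kcal/mol; ranking is possible in electronic energy for 99 pairs: in the zero-point-corrected energy the ranking comes out the same in 93, opposite in none, too close to call in 6; this pair was itself counted.

For a pair of the class that was not counted, the difference in electronic energy is kept as the estimate in the zero-point-corrected energy, with 0.7 kcal/mol either way covering eight cases out of ten; of the 99 ranked pairs the ranking survives in 93; for a single reaction energy the median shift is 5.7 kcal/mol, two times the difference's 0.1 kcal/mol or more; the accuracy of the harmonic treatment is not what these counts test.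

Held against that rule, this pair's difference changes by 0.3 kcal/mol, within the rule's 0.7 kcal/mol; the ranking is the same both times: the fluoro member lies lower in electronic energy and in the zero-point-corrected energy.

How often such an estimate holds was counted on some computed cases of the class; for further cases it may hold less often.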